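The methyl member: `C[C:2]1=[CH:9][CH:3]=[CH:8][S:1][C:7]1(C)C>>C[C:2](/[CH:9]=[CH:3]\[CH:8]=[S:1])=[C:7](C)C`. The hydrogen member: `C[C:7]1(C)[CH:2]=[CH:9][CH:3]=[CH:8][S:1]1>>C[C:7](C)=[CH:2]/[CH:9]=[CH:3]\[CH:8]=[S:1]`. One class holds both reactions shown: taken from left to right as drawn, either one is a six-electron ring opening of a 2H-thiopyran, in which the bond from sulfur to the saturated ring carbon breaks, to an open-chain thiocarbonyl compound with a cis middle double bond.

In both members the left-hand side is a six-membered ring of S1, C8, C3, C9, C2 and C7, with double bonds at C2-C9 and C3-C8 and two methyl groups on the saturated carbon C7. The right-hand side is an open chain that runs from S1 through C8, C3, C9 and C2 to C7. S1-C7 breaks. S1-C8 rises to a double bond, C7-C2 rises to a double bond, and C9-C3 rises to a double bond. C2-C9 drops to a single bond, and C3-C8 drops to a single bond. The group that is changed stands on C2: the methyl member carries a methyl group there, the hydrogen member a hydrogen atom. On each side of both reactions this group sits on C2, an atom whose bonds change. C2 is the ring neighbour of C7 on the left-hand side and its double-bond partner on the right-hand side.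

Only the kind of energy changes; level and medium stay B3LYP-D3(BJ)/def2-SVP and the gas phase; one definition serves both members: right-hand side less left-hand side, taken between the reactant and the product, each at its lowest located minimum; lower means further towards the negative; at 1.0 kcal/mol or less apart, two reaction energies are too close to call; structures are not part of the comparison: reactants and products are those of B3LYP-D3(BJ)/def2-SVP, and so are the harmonic frequencies; in the free energies the temperature is 298.15 K and each molecule is an ideal gas at 1 atm. The methyl member has a reaction energy of 17.3 kcal/mol in electronic energy, the hydrogen member one of 10.9 kcal/mol: the hydrogen member is lower in reaction energy by 6.4 kcal/mol. In free energy, 13.7 kcal/mol is computed as the reaction energy of the methyl member, 7.8 kcal/mol as that of the hydrogen member; the difference comes to 5.9 kcal/mol, and the lower value belongs to the hydrogen member. The difference, the hydrogen member's reaction energy less the methyl member's, is what a formal exchange would cost or give: the hydrogen member's reaction forwards together with the methyl member's backwards. The methyl member's reaction energy shifts by -3.6 kcal/mol between electronic energy and free energy; the hydrogen member's shifts by -3.1 kcal/mol: the difference goes from -6.4 kcal/mol to -5.9 kcal/mol, a change of 0.5 kcal/mol. From 205 reactions of this class 222 pairs were formed and counted: 0.3 kcal/mol is the median size of a difference's change, 2.8 kcal/mol that of a reaction energy's shift; in eight pairs out of ten the change is 0.6 kcal/mol or less; 181 pairs can be ranked in electronic energy, and in free energy the ranking is unchanged in 171, reversed in none and lost, as too close, in 10; that count includes this pair. For one more pair from the class, the difference in electronic energy is kept as the estimate in free energy, with 0.6 kcal/mol either way covering eight cases out of ten; the ranking is kept in 171 of 181 ranked pairs; the 0.3 kcal/mol of a difference compares with 2.8 kcal/mol for a reaction energy on its own: at least double; what is measured is the change of the kind of energy, not the error of the harmonic treatment. This pair: a change of 0.5 kcal/mol in the difference, within the 0.6 kcal/mol that covers eight pairs in ten; the ranking is the same both times: the hydrogen member lies lower in electronic energy and in free energy.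

How often such an estimate holds was counted on some computed cases of the class; for further cases it may hold less often.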